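Question: for the loss of dihydrogen from `CCOCC#N`, how high is the barrier at each level applied to the same set of optimised structures, and how does the number move from one level to the next?

The answer starts from the drawn structures. In `C[CH2:7][O:1][CH2:9]C#N` the ether oxygen O1 stands between two carbon atoms. C7 carries a methyl group and the hydrogen H7. C9 carries the cyano group and the hydrogen H9. Both reacting carbon atoms are thus direct neighbours of O1, and each gives up one hydrogen atom. The whole step is `C[CH2:7][O:1][CH2:9]C#N>>C[CH:7]=[O+:1][CH:9]=C=[N-].[H][H]`.

Three bonds change as drawn. C7-H7 breaks, C9-H9 breaks, and H7-H9 forms, which sets free `[H][H]`. In the other product, `C[CH:7]=[O+:1][CH:9]=C=[N-]`, C7-O1 rises to a double bond, as does the bond from C9 to the cyano carbon, and the carbon-nitrogen triple bond drops to a double bond; the oxygen bears a positive formal charge and the nitrogen of the former cyano group a negative one. At the saddle point the reacting atoms H7, C7, O1, C9 and H9 form a ring of five atoms.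

The saddle point and the minima on both sides of it were optimised at one level, and every other level is a single point on those structures. As to the convention for the energies, the level is B3LYP-D3(BJ)/def2-SVP in the gas phase and the energies are given in electronic energy, unless something else is named; a barrier is counted from the minimum at the reactant end of the path.

How high is the climb at the level of the geometries? The calculation gives a barrier of 73.5 kcal/mol in electronic energy above the minimum at the reactant end of the path at B3LYP-D3(BJ)/def2-SVP in the gas phase. What remains of it when the same functional is taken without its dispersion term? The calculation then gives a barrier of 75.2 kcal/mol in electronic energy above the minimum at the reactant end of the path at B3LYP/def2-SVP//B3LYP-D3(BJ)/def2-SVP in the gas phase. And with the other functional and its own basis set? Here the calculation gives a barrier of 83.3 kcal/mol in electronic energy above the minimum at the reactant end of the path at ωB97M-V/def2-TZVP//B3LYP-D3(BJ)/def2-SVP in the gas phase.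

Where does the path end relative to its start? For the level of the geometries the calculation gives a reaction energy of 65.7 kcal/mol in electronic energy between the minima at the two ends of the path at B3LYP-D3(BJ)/def2-SVP in the gas phase. For the functional taken alone it gives a reaction energy of 66.1 kcal/mol in electronic energy between the minima at the two ends of the path at B3LYP/def2-SVP//B3LYP-D3(BJ)/def2-SVP in the gas phase. For the third level it gives a reaction energy of 76.1 kcal/mol in electronic energy between the minima at the two ends of the path at ωB97M-V/def2-TZVP//B3LYP-D3(BJ)/def2-SVP in the gas phase.

Now the shifts of the barrier, in the same order of levels. According to the calculation, at B3LYP-D3(BJ)/def2-SVP, in electronic energy, the D3(BJ) dispersion term lowers the barrier, counted from the minimum at the reactant end of the path, by 1.7 kcal/mol. According to the same set of calculations, going from B3LYP-D3(BJ)/def2-SVP to ωB97M-V/def2-TZVP//B3LYP-D3(BJ)/def2-SVP, in electronic energy in the gas phase, raises the barrier, counted from the minimum at the reactant end of the path, by 9.8 kcal/mol.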